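The forecaster had the two drawn structures, the list of bonds that change, and nothing numerical. The starting material is `C[C:8](C)=[CH:2]C[C:7](C)(O)[CH:3]=O`: an aldehyde whose formyl carbon C3 hangs on C7, a carbon that also carries a methyl group and a hydroxyl group. One methylene away sits C2, one end of a double bond whose other end, C8, bears two methyl groups. The product is `C[C:8](C)([CH:3]=O)[CH:2]1C[C:7]1(C)O`. Reading one against the other, C7-C2 forms and a three-membered ring closes. C7-C3 breaks and C8-C3 forms, so the formyl group moves from the carbinol carbon to the carbon with the two methyl groups. C8-C2 drops to a single bond. No proton moves and nothing is drawn with a charge. What could not be seen from the drawings was any energy, any distance at the saddle point, or how the bond changes share the work.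

From the structures the forecaster reasoned that the saddle point would have to pay for building the small ring and for carrying the formyl group across the former double bond. It thought the hydroxyl group on C7 and the methyl groups on C8 would give only some help with positive character at those carbons. It reasoned that the carbonyl could take up electrons at C3 during the shift, and that this should make the formyl group a reasonable migrating group. A neutral gas-phase process that breaks a carbon-carbon single bond should still be expensive, the forecaster argued, and its barrier was guessed on that footing. The forecaster expected bond making at C2 and bond breaking at C3 to go hand in hand, with the cost of the ring coming toward the end. It therefore expected a central transition state, with the new ring bond still long and the bond to the formyl carbon already stretched.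

Now the geometry. At the saddle point the reacting atoms C7, C2, C8 and C3 form a ring of four atoms, and the optimised structure has a single imaginary frequency of 708i cm-1. The ring-closing contact comes out as C7-C2 at 2.04 Å at the transition state, against C7-C2 at 1.50 Å at the product end of the path. The blind forecast of 2.15 Å for C7-C2 at the transition state was 0.11 Å too long, which counts as a hit. The bond that lets the formyl group go starts as C7-C3 at 1.53 Å at the reactant end of the path, and the saddle point shows C7-C3 at 2.01 Å at the transition state. On that distance, the forecast of 2.00 Å for C7-C3 was 0.01 Å too short, which counts as a hit. The formyl carbon's new partner is C8, and C8-C3 at the transition state, 1.76 Å, is shorter than C7-C2, 2.04 Å.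

Distances are one view of how far each bond has come; bond orders are another. For these, bond orders are Wiberg bond orders in the IAO basis and charges are IAO charges, at B3LYP-D3(BJ)/def2-SVP. In the calculation C7-C2 has made 26% of its change in bond order at the transition state, while C8-C3 has made 61% of its change in bond order. For the bond being given up, C7-C3 has made 53% of its change in bond order. C8-C3 is further along than C7-C2 at the transition state. The old double bond appears as C8-C2 with a bond order of 1.18 at the transition state. In the motion across the top, of the stretching of the three forming and breaking bonds in the imaginary mode, C7-C3 makes up 52%, and of the stretching of the three forming and breaking bonds in the imaginary mode, C7-C2 makes up 7%. The path runs in one stage, and on average the three forming and breaking bonds stand at 47% of their change in bond order at the transition state. As to where the saddle point lies along the way, the blind forecast that the transition state would be central holds: the transition state is central.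

What remains is the price. For the energies, what follows is electronic energy at ωB97M-V/def2-TZVP on geometries from B3LYP-D3(BJ)/def2-SVP in the gas phase wherever nothing else is named, with each barrier counted from the minimum at the reactant end of the path. The cyclopropanol aldehyde lies at a 7.4 kcal/mol reaction energy in electronic energy between the minima at the two ends of the path at ωB97M-V/def2-TZVP//B3LYP-D3(BJ)/def2-SVP in the gas phase. Two other functionals were tried on the same structures: one gives a 68.3 kcal/mol barrier in electronic energy above the minimum at the reactant end of the path at B3LYP-D3(BJ)/def2-SVP in the gas phase. The other gives a 68.1 kcal/mol barrier in electronic energy above the minimum at the reactant end of the path at M06-2X/def2-TZVP//B3LYP-D3(BJ)/def2-SVP in the gas phase. The reference value for the climb is a 69.3 kcal/mol barrier in electronic energy above the minimum at the reactant end of the path at ωB97M-V/def2-TZVP//B3LYP-D3(BJ)/def2-SVP in the gas phase. The blind forecast of 42.0 kcal/mol for the barrier in electronic energy above the minimum at the reactant end of the path at ωB97M-V/def2-TZVP//B3LYP-D3(BJ)/def2-SVP in the gas phase was 27.3 kcal/mol too low.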